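`CC(C)[N:6]=[N+:9]=[N-:4].c1coc([C:2]#[CH:8])c1`

The ring at the centre of this case has five atoms, N6, N9, N4, C8 and C2, and the reaction that closes it is drawn as `CC(C)[N:6]=[N+:9]=[N-:4].c1coc([C:2]#[CH:8])c1>>CC(C)[n:6]1[n:9][n:4][cH:8][c:2]1-c1ccco1`. As drawn, from left to right, this step is a 1,3-dipolar cycloaddition of an azide to an alkyne. The two molecules on the left are `CC(C)[N:6]=[N+:9]=[N-:4]` and `[CH:8]#[C:2]c1ccco1`. In the azide, an isopropyl group stands on N6, the chain of nitrogen atoms runs on through N9, and it ends at N4, which bears no substituent. In the alkyne, C2 carries a furan ring, joined through the ring carbon next to the oxygen, and C8 carries a hydrogen. Reading across the arrow, two bonds must form, N6-C2 and N4-C8, and each of them links one molecule to the other. On the right, N6 is bonded to the isopropyl group, to N9 and to C2; N4 is bonded to N9 and to C8; C2 keeps the furan ring and C8 keeps its hydrogen. The substituted nitrogen N6 is thus joined to the substituted carbon C2. The ring bonds N6-N9, N9-N4 and C2-C8 are present on both sides of the arrow.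

The path itself comes next. The level is B3LYP-D3(BJ)/def2-SVP in the gas phase, the energies are given in electronic energy and a barrier is counted from the complex of the two partners, unless something else is named. Throughout, by bond order is meant the Wiberg bond order in the IAO basis. Where does the transition state lie? The transition state comes at 29% of the stretch of the path in which the bonds change. The atoms to look at there are the two pairs joined in the drawn product, N6 with C2 and N4 with C8: the point at 29% of the stretch of the path in which the bonds change has an electronic energy at B3LYP-D3(BJ)/def2-SVP in the gas phase of 17.6 kcal/mol above the complex of the two partners, with 2.26 Å for N6-C2 (bond order 0.25), 2.10 Å for N4-C8 (0.33). How high is the barrier? The computed climb comes out as a barrier of 17.6 kcal/mol above the complex of the two partners, in electronic energy at B3LYP-D3(BJ)/def2-SVP in the gas phase. Beside it stands a barrier of 22.0 kcal/mol above the complex of the two partners, in electronic energy at ωB97M-V/def2-TZVP//B3LYP-D3(BJ)/def2-SVP in the gas phase. How far have N6-C2 and N4-C8 come at the transition state? At the transition state the two forming bonds stand, on average, at 22% of their change in bond order; under 40% counts as early and over 60% as late, so it is early; the per cent of the stretch measures something else, the place on the way. Along the path the bonds change in one stage.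

Then the eye returns to N6-C2 and N4-C8, the pairs of atoms that close the ring: the point at 98% of the stretch of the path in which the bonds change has an electronic energy at B3LYP-D3(BJ)/def2-SVP in the gas phase of 51.1 kcal/mol below the complex of the two partners, with 1.49 Å for N6-C2 (bond order 1.14), 1.37 Å for N4-C8 (1.32). At 98% of that stretch the path is not yet at its end: the energy there lies 18.6 kcal/mol above the minimum at the product end of the path. The step comes with a reaction energy of -69.7 kcal/mol between the minima at the two ends of the path, in electronic energy at B3LYP-D3(BJ)/def2-SVP in the gas phase.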